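I start with what is drawn. The reactant is `[H]/N=C\C(=N\[H])C(=O)O`, and with labels the whole step is `[H]/N=[CH:2]\[C:6](=N\[H])[C:3](O)=[O:8]>>[H]/N=[CH:2]\[O:8][C:3](O)=[C:6]=N`. C2 is the carbon of an end imine and carries one hydrogen. C6 sits next to it and is itself an imine carbon. C6 is also joined to C3, the carbon of the carboxylic acid group. C3 holds a hydroxyl group and the carbonyl oxygen O8.

Now the bonds. C2-O8 forms. C6-C2 breaks. C3-O8 drops to a single bond. C3-C6 rises to a double bond. So the iminomethyl group moves from carbon to oxygen, and C6 ends up doubly bonded on both sides. The reacting atoms C2, C6, C3 and O8 form a ring of four atoms at the transition state.

What would one expect from the structures alone? The forecaster reasoned that a four-membered shift of a carbon group should cost a high barrier. It thought the imine nitrogen would make C2 open to attack by a lone pair of O8, and that this would ease the climb somewhat. The forecaster reasoned that the oxygen could begin to bind C2 while the old carbon-carbon bond still held. It therefore expected C2-O8 to change ahead of C6-C2, and it expected the path to run in two stages through one saddle. The forecaster judged that the product would not be strongly stabilised, so it expected a central transition state.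

I need conventions before I take any number. On energies: unless something else is named, an energy here is an electronic energy at B3LYP-D3(BJ)/def2-SVP in the gas phase, and a barrier is counted from the minimum at the reactant end of the path. On bonds: the bond orders are of Wiberg's kind, in the IAO basis.

I walk the path from the reactant end. I look at the four-membered ring and ask where C2 stands between its two partners. The calculation gives this starting position: 1% into the stretch of the path in which the bonds change, the electronic energy at B3LYP-D3(BJ)/def2-SVP in the gas phase stands at 24.9 kcal/mol above the minimum at the reactant end of the path; C2-O8 is 2.26 Å long (bond order 0.04), C6-C2 is 1.57 Å long (0.93).

Next I go to the top. What do the same two contacts look like there? In the calculation, 58% into that stretch the energy stands at 83.5 kcal/mol; C2-O8 is 1.69 Å long (bond order 0.55), C6-C2 is 2.04 Å long (0.37).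

That point is the saddle, and the calculation places it: the transition state lies at 58% of the stretch of the path in which the bonds change. On its character: the blind forecast that the transition state would be central holds: judged by how far the bond changes have come, the transition state is central.

How high is the climb? The calculation gives an 83.5 kcal/mol barrier in electronic energy above the minimum at the reactant end of the path at B3LYP-D3(BJ)/def2-SVP in the gas phase. On the same geometries the second method gives an 86.3 kcal/mol barrier in electronic energy above the minimum at the reactant end of the path at ωB97M-V/def2-TZVP//B3LYP-D3(BJ)/def2-SVP in the gas phase. On the height: the blind forecast of 43.0 kcal/mol for the barrier in electronic energy above the minimum at the reactant end of the path at B3LYP-D3(BJ)/def2-SVP in the gas phase came out 40.5 kcal/mol too low.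

Now the sequence of the two bonds. I check where each passes its midpoint. The calculation finds that C6-C2 reaches half of its change at 50% of the stretch of the path in which the bonds change. It also finds that C2-O8 reaches half of its change at 56% of that stretch. On the sequence: the blind forecast that C2-O8 would change before C6-C2 along the path has the numbers leaning against it: they put C6-C2 ahead, though not by enough on every measure for a firm call.

One question is left, the number of stages along the way. On that: the forecast that the path would run in two stages does not hold: the path has a single stage.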